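`COC[N:4]=[N+:8]=[N-:6].C/[CH:5]=[CH:2]/C1OCCO1`

Note to self: read the drawing first. The azide nitrogen N4 carries a methoxymethyl group, the alkene carbon C5 a methyl group, and its neighbour C2 a dioxolane ring. The whole step as drawn: `COC[N:4]=[N+:8]=[N-:6].C/[CH:5]=[CH:2]/C1OCCO1>>COC[N:4]1[N:8]=[N:6][C@@H:5](C)[C@@H:2]1C1OCCO1`. As drawn, from left to right, this step is a 1,3-dipolar cycloaddition of an azide to an alkene. N4-C2 and N6-C5 are the new bonds, and they close a five-membered ring of N4, N8, N6, C5 and C2. C2-C5 and N4-N8 each drop to a single bond.

The forecaster reasoned that neither end of the alkene was activated by conjugation or strong polarization. It thought the methoxymethyl group was electronically close to a plain alkyl group. The forecaster concluded that the step would be slow. It expected new bonds at two internal carbons to raise the barrier. On the reaction energy, the forecaster reasoned that two pi bonds would be traded for two new sigma bonds. It expected ring formation to release energy. It also expected the lost azide delocalization and the new ring to limit that gain.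

Now to the energies: unless something else is named, barriers are counted from the separated molecules and given in electronic energy, in the gas phase, at ωB97M-V/def2-TZVP//B3LYP-D3(BJ)/def2-SVP. The calculation arrives at a barrier that comes to 20.0 kcal/mol above the separated molecules, in electronic energy at ωB97M-V/def2-TZVP//B3LYP-D3(BJ)/def2-SVP in the gas phase. The blind forecast of 24.5 kcal/mol for the barrier in electronic energy above the separated molecules at ωB97M-V/def2-TZVP//B3LYP-D3(BJ)/def2-SVP in the gas phase lies 4.5 kcal/mol over the calculated value.

On through the kinds of energy. With zero-point energy counted, the step shows a barrier that comes to 21.2 kcal/mol above the separated molecules, in electronic energy with zero-point energy at ωB97M-V/def2-TZVP//B3LYP-D3(BJ)/def2-SVP in the gas phase. The enthalpy of activation is the enthalpy of the saddle point minus that of the separated molecules. Next stands a barrier that comes to 20.6 kcal/mol above the separated molecules, in enthalpy at ωB97M-V/def2-TZVP//B3LYP-D3(BJ)/def2-SVP in the gas phase. Free energy opens with a barrier that comes to 34.8 kcal/mol above the separated molecules, in free energy (harmonic, 1 atm) at ωB97M-V/def2-TZVP//B3LYP-D3(BJ)/def2-SVP in the gas phase. A different treatment of the low modes gives a barrier that comes to 35.3 kcal/mol above the separated molecules, in free energy (low modes after Grimme, 1 atm) at ωB97M-V/def2-TZVP//B3LYP-D3(BJ)/def2-SVP in the gas phase. The other standard state gives a barrier that comes to 32.9 kcal/mol above the separated molecules, in free energy (harmonic, 1 M) at ωB97M-V/def2-TZVP//B3LYP-D3(BJ)/def2-SVP in the gas phase. With both choices in place, the step shows a barrier that comes to 33.4 kcal/mol above the separated molecules, in free energy (low modes after Grimme, 1 M) at ωB97M-V/def2-TZVP//B3LYP-D3(BJ)/def2-SVP in the gas phase.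

Now keep the geometries and swap the electronic method: one set of structures, the saddle point and the minima on both sides as optimised at B3LYP-D3(BJ)/def2-SVP, gives a barrier in electronic energy above the separated molecules in the gas phase of 12.5 kcal/mol at B3LYP-D3(BJ)/def2-SVP, 17.0 kcal/mol at M06-2X/6-31G(d), 22.9 kcal/mol at M06-2X/def2-TZVP, 12.6 kcal/mol at PBE0-D3(BJ)/def2-SVP and 20.0 kcal/mol at ωB97M-V/def2-TZVP. Against the geometry's own level, going from B3LYP-D3(BJ)/def2-SVP to M06-2X/def2-TZVP//B3LYP-D3(BJ)/def2-SVP, in electronic energy in the gas phase, raises the barrier, counted from the separated molecules, by 10.4 kcal/mol.

Solvent comes last. In one medium, the barrier, counted from the separated molecules, moves by 0.2 kcal/mol on the way from the gas phase into the SMD (solvation model based on density) continuum model of acetonitrile, at B3LYP-D3(BJ)/def2-SVP, in electronic energy: the two values count as about the same. Over in the other, the barrier, counted from the separated molecules, moves by 0.2 kcal/mol on the way from the gas phase into the SMD (solvation model based on density) continuum model of toluene, at B3LYP-D3(BJ)/def2-SVP, in electronic energy: the two values count as about the same.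

Where does the step lead? The path closes with a reaction energy of -27.1 kcal/mol between the minima at the two ends of the path, in electronic energy at ωB97M-V/def2-TZVP//B3LYP-D3(BJ)/def2-SVP in the gas phase. The separated molecules show a reaction energy of -35.6 kcal/mol between the separate, relaxed molecules of the two sides, in electronic energy at ωB97M-V/def2-TZVP//B3LYP-D3(BJ)/def2-SVP in the gas phase. The blind forecast of -21.0 kcal/mol for the reaction energy in electronic energy between the separate, relaxed molecules of the two sides at ωB97M-V/def2-TZVP//B3LYP-D3(BJ)/def2-SVP in the gas phase lies 14.6 kcal/mol over the calculated value.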